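`CC(C)O[CH2:2][C:7][O:5]C`

Two bonds carry this step, H2-C7 and H2-C2, and it stands on the board as `CC(C)O[CH2:2][C:7][O:5]C>>CC(C)O/[CH:2]=[CH:7]\[O:5]C`. H2-C7 forms and H2-C2 breaks. As drawn, from left to right, this step is a 1,2-shift of hydrogen in a singlet carbene.

Let us read the drawing slowly. On the left, C7 carries O5 with its methyl group and has one further bond, to C2. C2 carries the oxygen of the isopropyl ether, H2 and one more hydrogen. On the right, C2-C7 rises to a double bond, and each of these two carbons carries one hydrogen. So one hydrogen travels between neighbouring carbons. How high is the saddle point on that journey? And when we say "the barrier", which number do we mean: which kind of energy, and which level?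

We need a convention before any energy: unless something else is named, barriers are counted from the reactant at its lowest located minimum and given in electronic energy, in the gas phase, at ωB97M-V/def2-TZVP//B3LYP-D3(BJ)/def2-SVP. On that footing the calculation gives a 14.5 kcal/mol barrier in electronic energy above the reactant at its lowest located minimum at ωB97M-V/def2-TZVP//B3LYP-D3(BJ)/def2-SVP in the gas phase.

Now we walk through the kinds of energy, keeping the saddle point and the reactant in place. With zero-point energy included, we reach a 12.5 kcal/mol barrier in electronic energy with zero-point energy above the reactant at its lowest located minimum at ωB97M-V/def2-TZVP//B3LYP-D3(BJ)/def2-SVP in the gas phase. For the enthalpy we write down a 12.2 kcal/mol barrier in enthalpy above the reactant at its lowest located minimum at ωB97M-V/def2-TZVP//B3LYP-D3(BJ)/def2-SVP in the gas phase. Then comes the free energy, where the calculation has a 12.8 kcal/mol barrier in free energy (harmonic, 1 atm) above the reactant at its lowest located minimum at ωB97M-V/def2-TZVP//B3LYP-D3(BJ)/def2-SVP in the gas phase. Treating the low modes after Grimme brings a 12.7 kcal/mol barrier in free energy (low modes after Grimme, 1 atm) above the reactant at its lowest located minimum at ωB97M-V/def2-TZVP//B3LYP-D3(BJ)/def2-SVP in the gas phase.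

The standard state is the next thing we change. It is the reference concentration at which each dissolved species is taken to stand when its free energy is quoted. With that choice, the board carries a 12.8 kcal/mol barrier in free energy (harmonic, 1 M) above the reactant at its lowest located minimum at ωB97M-V/def2-TZVP//B3LYP-D3(BJ)/def2-SVP in the gas phase. The low-mode treatment then gives a 12.7 kcal/mol barrier in free energy (low modes after Grimme, 1 M) above the reactant at its lowest located minimum at ωB97M-V/def2-TZVP//B3LYP-D3(BJ)/def2-SVP in the gas phase.

We can take the same walk on the level of the geometry itself. There, going from electronic energy to electronic energy with zero-point energy at B3LYP-D3(BJ)/def2-SVP in the gas phase lowers the barrier, counted from the reactant at its lowest located minimum, by 2.0 kcal/mol. Moving along, going from electronic energy to enthalpy at B3LYP-D3(BJ)/def2-SVP in the gas phase lowers the barrier, counted from the reactant at its lowest located minimum, by 2.3 kcal/mol. At the next stop on the board, going from electronic energy to free energy (harmonic, 1 atm) at B3LYP-D3(BJ)/def2-SVP in the gas phase lowers the barrier, counted from the reactant at its lowest located minimum, by 1.7 kcal/mol. And at the stop after that, going from electronic energy to free energy (low modes after Grimme, 1 atm) at B3LYP-D3(BJ)/def2-SVP in the gas phase lowers the barrier, counted from the reactant at its lowest located minimum, by 1.8 kcal/mol.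

Next we hold the geometries still and vary the level of theory. Level after level on the same structures (the saddle point and the minima on both sides, from B3LYP-D3(BJ)/def2-SVP), the barrier in electronic energy above the reactant at its lowest located minimum in the gas phase reads 13.9 kcal/mol at B3LYP-D3(BJ)/def2-SVP, 14.8 kcal/mol at B3LYP-D3(BJ)/def2-TZVP, 13.9 kcal/mol at M06-2X/def2-TZVP, 14.2 kcal/mol at ωB97X-D/def2-TZVP and 14.5 kcal/mol at ωB97M-V/def2-TZVP.

We take these values one pair at a time. With B3LYP-D3(BJ)/def2-SVP as the reference, B3LYP-D3(BJ)/def2-TZVP//B3LYP-D3(BJ)/def2-SVP moves the barrier, counted from the reactant at its lowest located minimum, by no more than 0.9 kcal/mol, in electronic energy in the gas phase: the two values count as about the same. On to the next pair: with B3LYP-D3(BJ)/def2-SVP as the reference, ωB97X-D/def2-TZVP//B3LYP-D3(BJ)/def2-SVP moves the barrier, counted from the reactant at its lowest located minimum, by no more than 0.3 kcal/mol, in electronic energy in the gas phase: the two values count as about the same. And for the remaining pair on our board, from B3LYP-D3(BJ)/def2-SVP to M06-2X/def2-TZVP//B3LYP-D3(BJ)/def2-SVP the barrier, counted from the reactant at its lowest located minimum, moves by 0.0 kcal/mol: the two values count as about the same; both barriers are in electronic energy in the gas phase.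

Where does the step lead? The path ends at a reaction energy of -50.7 kcal/mol in electronic energy between the minima at the two ends of the path at B3LYP-D3(BJ)/def2-SVP in the gas phase. The step delivers a reaction energy of -47.4 kcal/mol in electronic energy between the minima at the two ends of the path at ωB97M-V/def2-TZVP//B3LYP-D3(BJ)/def2-SVP in the gas phase.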